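`CS[C:2](=[S:7])[O:6][CH2:1]/[CH:3]=[CH:8]/Br`

S7-C8 has to form and O6-C1 has to break in `CS[C:2](=[S:7])[O:6][CH2:1]/[CH:3]=[CH:8]/Br>>CS[C:2]([S:7][C@H:8](Br)[CH:3]=[CH2:1])=[O:6]`. Bromine stays on C8, and the new bond joins that carbon to S7. C2-O6 rises to a double bond and S7-C2 drops to a single bond. C1-C3 rises to a double bond and C3-C8 drops to a single bond. As drawn, from left to right, this step is a [3,3] rearrangement of an O-allylic thiono compound to the S-allylic thiolo compound, drawn as one step. At the transition state the reacting atoms form a ring of six atoms, in the chair shape.

How high is the climb to that saddle point? In which kind of energy is the height given, and from which starting point is it counted? Where does the step lead once the saddle point is passed?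

A height needs a convention before it means anything. The setting, unless another is named: electronic energy, ωB97M-V/def2-TZVP//B3LYP-D3(BJ)/def2-SVP, the gas phase, with a barrier measured from the reactant at its lowest located minimum. The calculation finds a barrier of 31.9 kcal/mol in electronic energy above the reactant at its lowest located minimum at ωB97M-V/def2-TZVP//B3LYP-D3(BJ)/def2-SVP in the gas phase.

What happens to that figure as the kind of energy changes? The next kind brings a barrier of 30.4 kcal/mol in electronic energy with zero-point energy above the reactant at its lowest located minimum at ωB97M-V/def2-TZVP//B3LYP-D3(BJ)/def2-SVP in the gas phase. The enthalpy of activation is the difference in enthalpy between the transition state and the reactant, which is the electronic energy difference with zero-point and thermal corrections included. For this step the climb comes out as a barrier of 30.2 kcal/mol in enthalpy above the reactant at its lowest located minimum at ωB97M-V/def2-TZVP//B3LYP-D3(BJ)/def2-SVP in the gas phase.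

Free energy is the next kind on the way. Its first value is a barrier of 31.2 kcal/mol in free energy (harmonic, 1 atm) above the reactant at its lowest located minimum at ωB97M-V/def2-TZVP//B3LYP-D3(BJ)/def2-SVP in the gas phase. A change of standard state gives a barrier of 31.2 kcal/mol in free energy (harmonic, 1 M) above the reactant at its lowest located minimum at ωB97M-V/def2-TZVP//B3LYP-D3(BJ)/def2-SVP in the gas phase. A separate treatment of the low modes gives a barrier of 31.0 kcal/mol in free energy (low modes after Grimme, 1 atm) above the reactant at its lowest located minimum at ωB97M-V/def2-TZVP//B3LYP-D3(BJ)/def2-SVP in the gas phase. With both changes made, the climb stands at a barrier of 31.0 kcal/mol in free energy (low modes after Grimme, 1 M) above the reactant at its lowest located minimum at ωB97M-V/def2-TZVP//B3LYP-D3(BJ)/def2-SVP in the gas phase.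

From where is the count made? Each of these barriers starts from the reactant at its lowest located minimum. The path itself begins at a minimum of its own, and that is a second starting point. Counted from there, the climb comes out as a barrier of 27.7 kcal/mol in electronic energy above the minimum at the reactant end of the path at ωB97M-V/def2-TZVP//B3LYP-D3(BJ)/def2-SVP in the gas phase.

Where does the step lead? The step has a reaction energy of -15.6 kcal/mol in electronic energy between the minima at the two ends of the path at ωB97M-V/def2-TZVP//B3LYP-D3(BJ)/def2-SVP in the gas phase. The path also has a reaction energy of -13.7 kcal/mol in electronic energy between the minima at the two ends of the path at B3LYP-D3(BJ)/def2-SVP in the gas phase.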